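In the reactant a dimethylboryl group and a difluoromethyl group stand on neighbouring carbons of a five-membered ring, and the step as drawn is `C[B:6](C)[C@@H:2]1[CH:1]=[CH:5][CH:8]=[C:9]1C(F)F>>C[B:6](C)[C@:9]1(C(F)F)[CH:2]=[CH:1][CH:5]=[CH:8]1`. The step drawn here, read from left to right, is a [1,5]-sigmatropic shift of a boryl group around a cyclopentadiene ring.

Boron atom B6 carries two methyl groups and, as its third substituent, ring carbon C2. C2 is the one saturated carbon of the ring: it bears B6 and one hydrogen, and its ring neighbours are C1 and C9. C9 bears the difluoromethyl group and carries no hydrogen. The remaining ring atoms, C1, C5 and C8, bear one hydrogen each. The ring holds two double bonds, C5-C1 and C9-C8, and the single bond C8-C5 links them into a diene. C2 and C9 are directly bonded to each other, so the boron atom stands on one ring carbon in the reactant and on the adjacent ring carbon in the product. Two bonds at boron change: B6-C9 forms and B6-C2 breaks. Four ring bonds change in the same step. C2-C1 rises to a double bond, and C8-C5 rises to a double bond. C9-C8 drops to a single bond, and C5-C1 drops to a single bond. The bonds from boron to its two methyl groups stay as drawn, and the difluoromethyl group stays attached to C9. B6 is three-coordinate on both sides of the arrow. In the product `C[B:6](C)[C:9]1(C(F)F)[CH:2]=[CH:1][CH:5]=[CH:8]1`, C9 is the saturated ring carbon and bears both the dimethylboryl group and the difluoromethyl group, and C2 keeps its hydrogen as its one substituent.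

Gas phase, electronic energies, barriers from the reactant at its lowest located minimum; the geometries come from B3LYP-D3(BJ)/def2-SVP. This step's barrier reads 8.8 kcal/mol at B3LYP/def2-SVP and 8.3 kcal/mol at B3LYP-D3(BJ)/def2-SVP, a move by -0.5 kcal/mol. Among the 44 steps of its class computed alike the median move is +0.1 kcal/mol; between -0.9 kcal/mol and +0.8 kcal/mol lie eight of ten: this step lies inside that span. Between B3LYP/def2-SVP and B3LYP-D3(BJ)/def2-SVP the class's median move is small, +0.1 kcal/mol: on a next step of this class computed alike it is the allowance that counts: 1.0 kcal/mol around the barrier at B3LYP/def2-SVP with the median added, as in eight of ten or more of these steps. On this step itself 8.8 kcal/mol with the median added gives 8.9 kcal/mol, 0.6 kcal/mol from the 8.3 kcal/mol at B3LYP-D3(BJ)/def2-SVP: within that allowance; without the median added the miss is 0.5 kcal/mol; this step is one of the 44 steps counted.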